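The starting molecule `[CH:2]#[C:1][C:4]#[C:10][CH:3]=[O:9]` is an unbranched chain. A formyl group, carbon C3 with its hydrogen H3 and the oxygen O9, sits on C10. C10 is triply bonded to C4, C4 is singly bonded to C1, and C1 is triply bonded to the terminal carbon C2, which carries the only other hydrogen. With labels the chain reads `[O:9]=[CH:3][C:10]#[C:4][C:1]#[CH:2]`.

Four isomerisations start from this chain. On path 2 the new bond O9-C2 forms and gives the six-membered ring of `[C:4]1=[C:1]=[CH:2][O:9][CH:3]=[C:10]=1`. On path 3 the new bond C10-C1 forms across C4, and the drawn product `[CH-]=[C:1]1[C+:4]=[C:10]1C=O` has a three-membered ring with a formal positive charge on C4 and a formal negative charge on the exocyclic carbon. The other two paths move the formyl hydrogen. On path 1 C3-H3 breaks and C4-H3 forms, which gives `C#C[CH:4]=[C:10]=[C:3]=O`. On path 4 C3-H3 breaks and C2-H3 forms, which gives the open cumulene `C=C=C=C=C=O`.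

The forecaster reasoned that the comparison would come down to the travel of a hydrogen along a rigid chain against the bending needed to close a ring. It reasoned that the closure to oxygen would involve the carbonyl group and both triple bonds acting jointly, with the chain only partly bent at the saddle point, and it expected the smallest barrier there. The small ring and its separated charges should, in the forecaster's view, put path 3 next, still below both hydrogen shifts. The forecaster thought that the shift to C4 would need a tight bent arrangement at a linear carbon and would have a very high barrier. It expected the shift to C2 to have the highest barrier of all, on the argument that both triple bonds would have to bend while the bond to hydrogen stretches.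

A convention comes before the energies: unless something else is named, an energy here is an electronic energy at ωB97M-V/def2-TZVP on geometries from B3LYP-D3(BJ)/def2-SVP in the gas phase, and a barrier is counted from the minimum at the reactant end of the path. On the sequence of barriers, the blind forecast that the barriers would rise in the order path 2, path 3, path 1 and path 4 does not hold: in rising order of the barrier in electronic energy above the minimum at the reactant end of the path at ωB97M-V/def2-TZVP//B3LYP-D3(BJ)/def2-SVP in the gas phase: path 3, 53.7 kcal/mol; path 2, 62.7 kcal/mol; path 4, 72.0 kcal/mol; path 1, 82.6 kcal/mol.

The geometries at the four saddle points come next, and for what is said on progress, by bond order is meant the Wiberg bond order in the IAO basis, by charge the IAO charge, at B3LYP-D3(BJ)/def2-SVP. On path 2 the reacting atoms form a ring of six atoms, and the optimised saddle point has an O9-C2 distance of 1.94 Å at the transition state of path 2; the transition state of path 2 is early. On path 3 the ring of reacting atoms has three members, and the closing contact appears as a C10-C1 distance of 1.73 Å at the transition state of path 3; the transition state of path 3 is late. Path 1 passes the hydrogen through a ring of four atoms, where C4-H3 at the transition state of path 1, 1.57 Å, is longer than C3-H3, 1.33 Å, and the transition state of path 1 is early. Path 4 passes it through a ring of six atoms, where C3-H3 at the transition state of path 4, 1.46 Å, is shorter than C2-H3, 1.50 Å. Here C3-H3 and C2-H3 are about equally far along at the transition state of path 4, and the transition state of path 4 is central.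

What lies at the far end of each path is a separate question. The product minima stand in rising order of the reaction energy in electronic energy between the minima at the two ends of the path at ωB97M-V/def2-TZVP//B3LYP-D3(BJ)/def2-SVP in the gas phase: path 4, -1.3 kcal/mol; path 1, -0.2 kcal/mol; path 2, 42.8 kcal/mol; path 3, 52.2 kcal/mol.

How far do the barriers lie apart? Over the four paths the calculation finds a range of 28.9 kcal/mol between the lowest and the highest value of the barrier in electronic energy above the minimum at the reactant end of the path at ωB97M-V/def2-TZVP//B3LYP-D3(BJ)/def2-SVP in the gas phase in the series. Against the hydrogen shift to the terminus, the barrier in electronic energy above the minimum at the reactant end of the path at ωB97M-V/def2-TZVP//B3LYP-D3(BJ)/def2-SVP in the gas phase of path 4 lies 18.3 kcal/mol above that of path 3. Between the two ring closures, the barrier in electronic energy above the minimum at the reactant end of the path at ωB97M-V/def2-TZVP//B3LYP-D3(BJ)/def2-SVP in the gas phase of path 3 lies 9.0 kcal/mol below that of path 2. Only these four paths were examined, and within that set path 3 is favoured over path 2, of the paths computed.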